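`C[C@H](c1ccc(F)cc1)[CH:3]=[O+:8][BH-:6](C)C`

H6-C3 has to form and B6-H6 has to break: those are the bonds to watch in `C[C@H](c1ccc(F)cc1)[CH:3]=[O+:8][BH-:6](C)C>>C[C@H](c1ccc(F)cc1)[CH2:3][O:8][B:6](C)C`. The step drawn here, read from left to right, is a hydride shift from boron to carbon in the Lewis adduct of a borane and a carbonyl compound. What do you have on the left? You have one neutral molecule with two formal charges in it, a plus on O8 and a minus on B6. Look at the boron end. B6 carries four groups: two methyl groups, H6 and O8. Now look at the carbon end. C3 is joined to O8 by a double bond, and it also carries one hydrogen of its own and one carbon neighbour. What is that neighbour? It is a stereocentre, drawn with a defined configuration, and it bears a hydrogen, a methyl group and a para-fluorophenyl ring. None of the bonds at that centre changes between the two sides, and its drawn configuration is the same on the right. Where does H6 go? It passes from B6 to C3, and you can see that these two atoms are both bonded to O8. What about the bonds to O8 themselves? C3-O8 drops to a single bond. B6-O8 is drawn as a single bond on both sides. And what is new on the right? C3 is now a methylene carbon, bearing the former H6 beside its own hydrogen. O8 has two single bonds and has lost its formal charge. B6 has lost its formal charge too, and it bears three groups: its two methyl groups and O8. Geometries from B3LYP-D3(BJ)/def2-SVP; on them electronic energies in the gas phase, barriers from the reactant at its lowest located minimum. 13.6 kcal/mol at B3LYP-D3(BJ)/def2-SVP, 12.5 kcal/mol at ωB97M-V/def2-TZVP: this step's barrier moves by -1.1 kcal/mol between the two. Its class, 120 steps computed alike, has a median of -1.8 kcal/mol for that change, with eight of ten from -2.6 kcal/mol to -0.8 kcal/mol: this step lies inside that span. The barrier at B3LYP-D3(BJ)/def2-SVP with the class's median added came within 1.0 kcal/mol of the barrier at ωB97M-V/def2-TZVP in eight of ten or more of these steps: allow for as much on a next step of the class. For this step the sum is 11.8 kcal/mol and the barrier at ωB97M-V/def2-TZVP 12.5 kcal/mol: 0.7 kcal/mol apart, within the allowance; without the median added the miss is 1.1 kcal/mol; this step is one of the 120 steps counted.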